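Bonds to make and break, read off `C/[N+:1]([O-:6])=[CH:7]/c1ccc(Cl)cc1.C/[CH:4]=[CH:5]/C=O>>C[N:1]1[O:6][C@H:4](C)[C@@H:5](C=O)[C@H:7]1c1ccc(Cl)cc1`: C7-C5 forms and O6-C4 forms, and nothing breaks outright. As drawn, from left to right, this step is a 1,3-dipolar cycloaddition of a nitrone to an alkene.

Left-hand molecule: `C/[N+:1]([O-:6])=[CH:7]/c1ccc(Cl)cc1`. N1 carries the positive formal charge and O6 the negative one. N1 is bonded to three neighbours: O6, C7 and a methyl group. C7 carries one hydrogen and a para-chlorophenyl group, with the chlorine on the ring position opposite the carbon bound to C7. The reacting stretch of this molecule is O6, N1, C7, three atoms in a row, and the two outer atoms, O6 and C7, are the ones that take new bonds.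

Right-hand molecule: `C/[CH:4]=[CH:5]/C=O`. C4 and C5 share the double bond. C4 carries a methyl group and one hydrogen. C5 carries one hydrogen and an aldehyde group, so the aldehyde carbon sits right next to C5, and its carbon-oxygen double bond stays as drawn through the step.

Now pair them up. O6 goes to C4, the carbon with the methyl group, and C7 goes to C5, the carbon with the aldehyde group. Note to self: keep this straight, the oxygen lands on the methyl-bearing carbon and the aryl-bearing carbon lands on the aldehyde-bearing one. C7-N1 drops to a single bond, and C5-C4 drops to a single bond. N1-O6 is drawn single on both sides of the arrow, and the formal charges on N1 and O6 are gone in the product, `C[N:1]1[O:6][C@H:4](C)[C@@H:5](C=O)[C@H:7]1c1ccc(Cl)cc1`.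

Walk round its ring: N1, O6, C4, C5, C7, back to N1, five atoms, an isoxazolidine. Three of the ring bonds were already there in the partners and two are new. O6 now sits between N1 and C4, and C7 sits between N1 and C5. C4 holds the methyl group, C5 the aldehyde group, C7 the para-chlorophenyl group, and N1 keeps its methyl group. Each of the three ring carbons has one hydrogen and is a stereocentre as drawn. Every atom of both partners stays in the product. At the saddle point the reacting atoms N1, O6, C4, C5 and C7 form a ring of five atoms, and this transition state is exo, with the aldehyde's carbonyl group s-trans to the reacting C5-C4 double bond.

Counted from the complex of the two partners, the energies are electronic, at B3LYP-D3(BJ)/def2-SVP in the gas phase; how far a bond has come is measured by the share made of its change in Wiberg bond order from end to end of the path. 19.0 kcal/mol is the barrier, -7.9 kcal/mol the reaction energy. The saddle point has C7-C5 at 2.26 Å (bond order 0.33) and O6-C4 at 1.89 Å (bond order 0.49). On the mean the two forming bonds have come 44% of their way at the saddle point; the 415 steps of its class computed alike show a median of 39%, eight of ten between 30% and 42%: this step lies over the upper end of that span. Cut in two at their median reaction energy, -20.9 kcal/mol, these steps part so: the more downhill half has its saddle points at a median of 37%, the other half at 41%: in this class the bonds have come less far at the saddle points of the more downhill steps; this step is of the less downhill half. Over 87 classes computed alike the classes' saddle points lie at a median of 27% in the most downhill third of the classes, by their median reaction energies (-107.9 kcal/mol to -31.5 kcal/mol), of 39% in the middle third and of 51% in the third at the uphill end (-9.5 kcal/mol to +39.7 kcal/mol); this step's class, at -20.9 kcal/mol, stands in the middle third; for related steps textbooks know this direction, the more downhill the earlier the saddle point, as the Hammond postulate. Within 9 points of the median of this step's class: there lie eight of ten or more of its steps, and so much a next step of the class has to allow for; less far the more downhill that next step is. For steps of this kind the more reliable ωB97M-V/def2-TZVP puts the reaction energy about 7 kcal/mol lower than B3LYP-D3(BJ)/def2-SVP does, which would make it about -15 kcal/mol for this step. At ωB97M-V/def2-TZVP the median reaction energy for this step's class would be about -28 kcal/mol in place of -20.9 kcal/mol.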